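What can be said about this barrier before anything is computed for this molecule? Start with the drawings. The reactant `OC1C[N:5]([CH3:7])[CH2:8]1` is a four-membered ring holding one nitrogen, N5, with a hydroxyl group on the ring carbon opposite to it. N5 bears a methyl group, whose carbon is C7, and one of its two ring neighbours is C8. The products are `O[C@H]1C[N+:5]([CH2-:7])=[CH:8]1` and `[H][H]`. Two hydrogens leave the skeleton. H7 comes off C7, so C7-H7 breaks. H8 comes off C8, so C8-H8 breaks. The two hydrogens join, and H7-H8 forms. What stays is drawn with a positive charge on N5 and a negative charge on C7, and N5-C8 rises to a double bond. The reacting atoms H7, C7, N5, C8 and H8 close a ring of five atoms at the transition state.

Two carbon-hydrogen bonds are given up for one bond between two hydrogens, and the product carries separated formal charges. How high is the climb, and where does the path end? A word on conventions comes before the answer: energies are given in electronic energy at ωB97M-V/def2-TZVP//B3LYP-D3(BJ)/def2-SVP in the gas phase, unless something else is named, and a barrier is counted from the minimum at the reactant end of the path. For this molecule the calculation finds a 72.8 kcal/mol barrier in electronic energy above the minimum at the reactant end of the path at ωB97M-V/def2-TZVP//B3LYP-D3(BJ)/def2-SVP in the gas phase. The far end of the path lies at a reaction energy of 58.1 kcal/mol in electronic energy between the minima at the two ends of the path at ωB97M-V/def2-TZVP//B3LYP-D3(BJ)/def2-SVP in the gas phase.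

Now step back and ask what the relatives of this reaction say, had this number been unknown. The members of the class share this much: H7-H8 forms, C7-H7 and C8-H8 break, and C7-N5 and N5-C8 change their bond order, from one reactant molecule, in the data set of Grambow, Pattanaik and Green, computed anew at B3LYP-D3(BJ)/def2-SVP. Nothing else is shared by rule. The numbers of the class are counted over 35 of the reactions of this class from the data set of Grambow, Pattanaik and Green that we have computed anew, each with a path of our own that joins its two ends. Over these reactions the count gives a median barrier of the class of 89.1 kcal/mol in electronic energy above the minimum at the reactant end of the path. Toward the upper end stands a 90th-percentile barrier of the class of 92.9 kcal/mol. Their products lie at a median reaction energy of the class of 76.6 kcal/mol in electronic energy.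

How close does the card come for the present molecule? Here the class card's estimate of 89.1 kcal/mol for the barrier in electronic energy above the minimum at the reactant end of the path at ωB97M-V/def2-TZVP//B3LYP-D3(BJ)/def2-SVP in the gas phase, made without this reaction, came out 16.3 kcal/mol too high. How good is such an estimate across the counted reactions? The test yields a mean absolute error of 5.1 kcal/mol for the card's own estimate of the barrier in electronic energy (the median of the other members), each member left out in turn.

The same game can be played with the geometry of the saddle point. For the bond between the two hydrogens the spread of the class runs between a 10th-percentile H7-H8 length of 0.88 Å at the transition states of the class and a 90th-percentile H7-H8 length of 0.93 Å. For the bond from the exocyclic carbon to its hydrogen the class has a 10th-percentile C7-H7 length of 1.73 Å. What does the optimised structure of this molecule have? Its saddle point shows 0.94 Å for H7-H8 and 1.67 Å for C7-H7 and 1.75 Å for C8-H8 at the transition state. Between the two breaking bonds, C8-H8 at the transition state, 1.75 Å, is longer than C7-H7, 1.67 Å. Bond by bond, the card can then be checked against these lengths. For the new bond, the class card's estimate of 0.90 Å for H7-H8 at the transition state, made without this reaction, came out 0.04 Å too short. On the side of C7, the class card's estimate of 1.89 Å for C7-H7 at the transition state, made without this reaction, came out 0.22 Å too long. On the side of C8, the class card's estimate of 1.72 Å for C8-H8 at the transition state, made without this reaction, came out 0.03 Å too short.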